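Study note on one step, for later use. The forecaster had the structures, the list of changing bonds, the level and the medium in front of it, and no number from the calculation. The step as drawn: `[cH:9]1[cH:7][n:5][n:4][cH:8][n:1]1.CC(=O)N[CH:3]=[CH2:6]>>CC(=O)N[C@H:3]1[C@@H:8]2[N:4]=[N:5][C@@H:7]([CH:9]=[N:1]2)[CH2:6]1`. The step drawn here, read from left to right, is a Diels-Alder reaction of an azine with an alkene. Partner A is `[cH:9]1[cH:7][n:5][n:4][cH:8][n:1]1`, which bears N1, N4, N5, C7, C8 and C9, and partner B is `[CH2:6]=[CH:3]NC(C)=O`, which bears C3 and C6.

First, what the drawing gives. Partner A is a six-membered ring with three nitrogens, and going round it one meets C9, C7, N5, N4, C8 and N1. C7 sits between C9 and N5, and C8 sits between N4 and N1. Partner B is a vinyl group on an amide nitrogen: that nitrogen is attached to C3, and C6 is the terminal carbon. Two bonds form, C7-C6 and C8-C3. The product as drawn is bicyclic with C7 and C8 as bridgeheads, and it has double bonds at N5-N4 and C9-N1 and a single bond at C6-C3.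

The forecaster reasoned that the three ring nitrogens would make the ring electron-poor. It also reasoned that the acetamido nitrogen on C3 would push electron density onto C6. The forecaster argued that a bond from C6 to C7 would build positive character on C3 and that the adjacent amide nitrogen could stabilise it. C7-C6 was therefore expected to be the shorter forming bond at the transition state. The forecaster reasoned that C8-C3 should stay much longer because C3 would carry that cationic character. The forecaster thought that the electron-poor ring and the donor partner should help the step, but that giving up the intact ring should push the cost upward. The forecaster reasoned that pairing the nitrogen-bearing C3 with the nitrogen-flanked C8 would add to that cost. The forecaster judged that the uneven forming bonds and the limited distortion of the ring would make the transition state central.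

On to the calculated path. The path runs in one stage, and its transition state has a single imaginary frequency of 534i cm-1.

Start with the bond between C7 and C6. Next to C7-C6 measuring 1.56 Å at the product end of the path stands C7-C6 measuring 1.97 Å at the transition state. The forecast of 2.05 Å for C7-C6 is 0.08 Å longer than the calculated value and counts as a hit.

Now the bond between C8 and C3. Alongside C8-C3 measuring 1.57 Å at the product end of the path stands C8-C3 measuring 2.29 Å at the transition state. The forecast of 2.55 Å for C8-C3 is 0.26 Å longer than the calculated value.

The next measure is the bond order, and the charges are IAO charges and the bond orders are of Wiberg's kind, in the IAO basis, at B3LYP-D3(BJ)/def2-SVP. The bond order of C7-C6 at the transition state, 0.51, is larger than that of C8-C3, 0.30. In the calculation, C7-C6 has covered 54% of the way to its product bond order at the transition state, and C8-C3 has covered 33% of the way to its product bond order. On average the two forming bonds stand at 43% of their change in bond order. The pair comes with a synchronicity of 0.76 at the transition state. On the look of the transition state, the blind forecast that the transition state would be central holds: this is a central transition state.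

The remaining bonds deserve a glance. The ring carries a bond order of 1.62 for N5-N4 at the transition state and a bond order of 1.62 for C9-N1. The carbon-carbon double bond of partner B stands at a bond order of 1.39 for C6-C3. Across the two partners, partner B has given up 0.17 e of charge at the transition state, and partner A has taken up 0.17 e of charge at the transition state.

Energies next: unless something else is named, an energy here is an electronic energy at ωB97M-V/def2-TZVP on geometries from B3LYP-D3(BJ)/def2-SVP in the gas phase, and a barrier is counted from the separated molecules. For the frontier orbitals, the gap from the HOMO of partner B to the LUMO of partner A at B3LYP-D3(BJ)/def2-SVP, 4.0 eV, is smaller than the gap from the HOMO of partner A to the LUMO of partner B at B3LYP-D3(BJ)/def2-SVP, 6.4 eV. What does the climb cost each partner? The 25.1 kcal/mol of electronic energy to distort partner A, the 11.6 kcal/mol of electronic energy to distort partner B and the electronic interaction energy of -20.3 kcal/mol between them add up to the barrier of 16.4 kcal/mol in electronic energy above the separated molecules at B3LYP-D3(BJ)/def2-SVP in the gas phase. The whole step comes with a -16.1 kcal/mol reaction energy in electronic energy between the separate, relaxed molecules of the two sides at ωB97M-V/def2-TZVP//B3LYP-D3(BJ)/def2-SVP in the gas phase. Then comes a barrier in electronic energy above the separated molecules at ωB97M-V/def2-TZVP//B3LYP-D3(BJ)/def2-SVP in the gas phase that comes to 20.8 kcal/mol. The blind forecast of 22.0 kcal/mol for the barrier in electronic energy above the separated molecules at ωB97M-V/def2-TZVP//B3LYP-D3(BJ)/def2-SVP in the gas phase lies 1.2 kcal/mol over the calculated value and counts as a hit.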